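A: Here is the amino member as drawn: `C=[C:1]1O[C:7](O)=[C:2](N)[N:8]1N>>C=[C:1]1O[C@@:7]1(O)/[C:2](N)=[N:8]/N`. The reactant is a five-membered ring that holds C1, an oxygen, C7, C2 and N8. C1 carries an exocyclic methylene group, C7 a hydroxyl group, C2 an amino group.

B: And the methyl member?

A: `C=[C:1]1O[C:7](O)=[C:2](N)[N:8]1C>>C=[C:1]1O[C@:7]1(O)/[C:2](N)=[N:8]/C`. The one change sits on N8, an atom that gives up a bond: an amino group in one reactant, a methyl group in the other. In the reactants, everything apart from that group is drawn alike.

B: Name the bonds.

A: C7-C1 forms, which closes a three-membered ring with the oxygen in the product. N8-C1 breaks. N8-C2 rises to a double bond, and C7-C2 drops to a single bond. At the saddle point the reacting atoms make a ring of four atoms.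

B: What would one say from the structures alone?

A: The forecaster pictured N8 as a leaving group on which negative character would gather. It reasoned that a methyl group would push density onto N8 and should make it a poorer leaving group. The forecaster argued that an amino group on N8 would pull inductively and should steady that negative character. It thought that the two neighbouring nitrogen lone pairs would repel and could weaken the bond from N8 to C1 in the reactant. The forecaster expected the amino member to have the lower barrier, by a moderate margin.

B: Conventions, please.

A: For every energy here, barriers are counted from the reactant as the data set optimised it on its own; unless something else is named they are given in electronic energy, in the gas phase, at B3LYP-D3/TZVP. The energies are the RGD1 data set's own, at B3LYP-D3/TZVP; the set assigned each saddle point to its reaction with a trained classifier and reports no path followed from any of them at a DFT level; bond orders and charges are ours, at B3LYP-D3(BJ)/def2-SVP on the data set's geometries.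

B: Which member, then?

A: The blind forecast that the amino member would have the lower barrier holds: the barrier in electronic energy at B3LYP-D3/TZVP in the gas phase (above the reactant as the data set optimised it on its own) for the amino member, 62.1 kcal/mol, is lower than that for the methyl member, 68.0 kcal/mol.

B: The size of the gap?

A: On the margin itself, the blind forecast of 3.0 kcal/mol for the gap by which the amino member would lie below the other, both barriers taken in electronic energy at B3LYP-D3/TZVP in the gas phase (above the reactant as the data set optimised it on its own), came out 2.9 kcal/mol too small. In the calculation, the barrier in electronic energy at B3LYP-D3/TZVP in the gas phase (above the reactant as the data set optimised it on its own) of the amino member lies 5.9 kcal/mol below that of the methyl member.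

B: Now the two saddle points. The changed group stands on N8. I ask about N8-C1.

A: A word on definitions: bond orders are Wiberg bond orders in the IAO basis and charges are IAO charges, at B3LYP-D3(BJ)/def2-SVP on the data set's geometries. For that bond, the share of its change in bond order that N8-C1 has made at the transition state of the methyl member, 59%, and that at the transition state of the amino member, 63%, are about the same.

B: And the closing bond, C7-C1?

A: Member by member: C7-C1 stands at 45% of its change in bond order at the transition state of the amino member, and C7-C1 stands at 50% of its change in bond order at the transition state of the methyl member. As to position, the transition state is central in both members.

B: Where does the step finish in energy?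

A: Between the two sides, the reaction energy in electronic energy at B3LYP-D3/TZVP in the gas phase (between the molecules of the two sides, each as the data set optimised it on its own) for the amino member, 9.2 kcal/mol, is higher than that for the methyl member, 7.2 kcal/mol.

B: What charge sits on N8?

A: The computed charges say that the charge on N8 at the transition state of the methyl member, -0.28 e, is more negative than that at the transition state of the amino member, -0.20 e. C7 carries 0.25 e on C7 at the transition state of the amino member and 0.23 e on C7 at the transition state of the methyl member.

B: That leaves C1, the atom that trades one bond for another.

A: There, the charge on C1 at the transition state of the methyl member, 0.26 e, is more positive than that at the transition state of the amino member, 0.22 e.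

B: Does the charge on C1 go along with the barrier here?

A: In this pair the lower barrier in electronic energy at B3LYP-D3/TZVP in the gas phase goes with the less positive charge on C1 at the transition state.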